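Which bonds change in the step `C[C:1](C)(Cl)[C:7](=O)[N:6]=[N+:2]=[N-:5]>>C[C:1](C)(Cl)[N:6]=[C:7]=O.[N:2]#[N:5]`, and which molecules stand on its two sides?

The step drawn here, read from left to right, is a Curtius rearrangement.

The new bond is C1-N6; the bonds that are gone are C1-C7 and N6-N2. C7-N6, drawn single in the reactant, rises to a double bond in the product. N2-N5, drawn double in the reactant, is drawn triple in dinitrogen. The reactant is an acyl azide: C7 carries a doubly bonded oxygen and C1, and it is joined to the chain of three nitrogen atoms N6, N2 and N5, with a formal positive charge on N2 and a formal negative charge on N5. C1 carries one chlorine atom and two methyl groups. One product is an isocyanate, in which N6 links C1 to C7 and C7 is doubly bonded to N6 and to oxygen. The other product is dinitrogen, made of N2 and N5, with no formal charge on either atom.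

One set of geometries, optimised at B3LYP-D3(BJ)/def2-SVP, serves both levels; electronic energies in the gas phase are used throughout; each reaction energy is taken between the separate, relaxed molecules of the two sides.

For this step the calculation gives a reaction energy of -47.1 kcal/mol at B3LYP-D3(BJ)/def2-SVP and of -56.5 kcal/mol at ωB97M-V/def2-TZVP; that is a shift of -9.4 kcal/mol.

Among the 224 steps counted for this class, the same change of level shifts the reaction energy by -9.1 kcal/mol in the median, by -9.6 kcal/mol to -8.6 kcal/mol in eight of ten; among those counted, this step lies inside that span.

On a further step of the class, take 9.1 kcal/mol off its reaction energy at B3LYP-D3(BJ)/def2-SVP to estimate the one at ωB97M-V/def2-TZVP; the margin is 0.5 kcal/mol (how far the span above reaches from its median); such a margin covers the move from one level to the other and says nothing of the error left at the second.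

Worked on this step, -47.1 kcal/mol less 9.1 kcal/mol makes -56.2 kcal/mol; at ωB97M-V/def2-TZVP the calculation gives -56.5 kcal/mol, 0.3 kcal/mol away, inside the margin.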